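`CC[C:4](C(=O)OC)=[N+:5]=[N-:8].C1COC([C:2]#[CH:9])O1`

Five atoms form the ring in which the bonds change: C4, N5 and N8 of the one partner, and C2 and C9 of the other. The reaction as drawn is `CC[C:4](C(=O)OC)=[N+:5]=[N-:8].C1COC([C:2]#[CH:9])O1>>CC[C@:4]1(C(=O)OC)[N:5]=[N:8][CH:9]=[C:2]1C1OCCO1`. The step drawn here, read from left to right, is a 1,3-dipolar cycloaddition of a diazo compound to an alkyne.

On the left, C4 carries an ethyl group and an ester group and is doubly bonded to N5, which bears the positive charge. N8 stands at the end of that chain and bears the negative charge. In the second partner C2 and C9 are joined by a triple bond: C9 bears a hydrogen, and C2 bears a ring with two oxygen atoms.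

On the right, all formal charges are gone. C4-C2 forms, N8-C9 forms, and these two new bonds close the ring. C4-N5 drops to a single bond. N5 and N8 are joined by a double bond, and so are C2 and C9. C4 now has four neighbours: the ethyl group, the ester group, N5 and C2.

For the numbers that come next, what follows is electronic energy at B3LYP-D3(BJ)/def2-SVP in the gas phase, with each barrier counted from the complex of the two partners, wherever nothing else is named. For the bonds, the bond orders are of Wiberg's kind, in the IAO basis. The pairs to watch on the way are C4 and C2, and N8 and C9. 1% into the stretch of the path in which the bonds change, the electronic energy at B3LYP-D3(BJ)/def2-SVP in the gas phase stands at 10.6 kcal/mol above the complex of the two partners; C4-C2 is 2.64 Å long (bond order 0.05), N8-C9 is 2.59 Å long (0.06).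

Where on this path does the transition state lie? 37% of the stretch of the path in which the bonds change lies before the transition state.

How high does that transition state stand? The calculation gives a 19.2 kcal/mol barrier at B3LYP-D3(BJ)/def2-SVP in the gas phase, in electronic energy, above the complex of the two partners. Beside it stands a 21.1 kcal/mol barrier at ωB97M-V/def2-TZVP//B3LYP-D3(BJ)/def2-SVP in the gas phase, in electronic energy, above the complex of the two partners.

The optimised transition state is s-trans: the carbonyl group on C4 has its oxygen on the side of its bond to C4 away from the double bond C4-N5.

How far have C4-C2 and N8-C9 changed at the transition state? The two forming bonds have made 28% of their change in bond order at the transition state, on average: by that measure (under 40% early, over 60% late) it is early; where it lies on the way, in per cent of the stretch, is another measure. Along the path the bonds change in one stage.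

What lengths and bond orders do C4-C2 and N8-C9 have close to the end of the stretch? 97% into the stretch of the path in which the bonds change, the electronic energy at B3LYP-D3(BJ)/def2-SVP in the gas phase stands at 27.6 kcal/mol below the complex of the two partners; C4-C2 is 1.62 Å long (bond order 0.92), N8-C9 is 1.53 Å long (1.02). The path goes on beyond the point at 97% of that stretch: the energy there is still 13.4 kcal/mol above the minimum at the product end of the path. The step as a whole has a -41.0 kcal/mol reaction energy at B3LYP-D3(BJ)/def2-SVP in the gas phase, in electronic energy, between the minima at the two ends of the path.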